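Question: for the transfer of two hydrogen atoms from `[CH2:2]=[CH2:3]` to the alkyne `[H]/N=C(\C)C#C`, how high is the barrier, how long are the bonds to H2 at the saddle point, and where does the saddle point stand between the two sides?

The forecaster could see the drawn structures, the list of bonds that change and what was asked. It could see no energy, no length and no bond order from any calculation. The whole reaction reads `[H]/N=C(\C)[C:9]#[CH:5].[CH2:2]=[CH2:3]>>[H]/N=C(\C)[CH:9]=[CH2:5].[CH:2]#[CH:3]`.

The structures themselves say this. In the reactants, H3 sits on C3 and H2 sits on C2, the two carbon atoms of the alkene. In the products, the former H3 sits on C9 and the former H2 sits on C5, the two carbon atoms of what was the triple bond. Two bonds form, H3-C9 and C5-H2. Two bonds break, H3-C3 and C2-H2. As drawn, the alkene partner is left as `[CH:2]#[CH:3]`, and the alkyne partner is left as `[H]/N=C(\C)[CH:9]=[CH2:5]`, whose new vinyl group stands next to the imine carbon. The reacting atoms H3, C3, C2, H2, C5 and C9 form a ring of six atoms at the transition state.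

On the barrier, the forecaster reasoned that strong vinylic bonds to hydrogen must be stretched and that no polar driving force would help. It thought that related transfers between saturated and olefinic partners give a reference value, and it expected the vinylic donor and the emerging triple bond to push the barrier above that reference. The forecaster argued that the energy-rich alkyne and the imine group next to it should take some of this back.

On the position, the forecaster expected a reaction energy close to zero. It reasoned that each hydrogen should therefore stand about equally distant from its old and its new carbon atom, so that the transition state would be central.

On the two bonds to H2, the forecaster thought that the imine group makes the alkyne unsymmetrical. It pictured the terminal C5 as the position that would take up its hydrogen more readily, with the developing electron density at C9 expected to be stabilised by the neighbouring imine. The forecaster concluded that C5-H2 should be the shorter and C2-H2 the more stretched of the pair.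

The RGD1 data set gives the saddle point and the energies: electronic energies at B3LYP-D3/TZVP in the gas phase, each side as the set optimised it, each molecule on its own. Ours, on the set's geometries, are the bond orders (Wiberg, IAO basis) and the IAO charges, at B3LYP-D3(BJ)/def2-SVP. The set assigned the saddle point to this reaction with a trained classifier, and it reports no path followed from it at a DFT level.

Geometry comes before energy in this answer. For the new bond to H2, the optimised saddle point has C5-H2 at 1.38 Å at the transition state. Held against that length, the forecast of 1.32 Å for C5-H2 is 0.06 Å shorter than the calculated value and counts as a hit. The old bond of the same hydrogen appears as C2-H2 at 1.36 Å. The forecast of 1.45 Å for C2-H2 is 0.09 Å longer than the calculated value and counts as a hit. The other hydrogen completes the ring, with H3-C9 at 1.35 Å and H3-C3 at 1.35 Å.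

The bond orders say how much of each change is made at the saddle point. For the forming pair, H3-C9 has made 48% of its change in bond order, and C5-H2 has made 48% of its change in bond order. For the breaking pair, H3-C3 has made 50% of its change in bond order, and C2-H2 has made 50% of its change in bond order. The two carbon-carbon bonds of the ring carry a bond order of 2.34 for C3-C2 and a bond order of 2.22 for C9-C5. On average the four forming and breaking bonds stand at 49% of their change in bond order. On where the saddle point stands: the blind forecast that the transition state would be central holds: the transition state is central.

The energies come next. The two sides are separated by a -1.8 kcal/mol reaction energy. For the back reaction the calculation has a reverse barrier above the separate products that comes to 54.2 kcal/mol. In the forward direction the data set gives a barrier of 52.4 kcal/mol above the separate reactants. As to this height, the blind forecast of 58.0 kcal/mol for the barrier lies 5.6 kcal/mol over the calculated value.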